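The forecaster thought of the aldehyde carbon at once: the cyano group on the aromatic ring should make it a better electrophile. The step in question is `Br/[CH:3]=[CH:7]/[CH:9]=[CH2:6].N#Cc1cccc([CH:5]=[O:8])c1>>N#Cc1cccc([C@@H:5]2[CH2:6][CH:9]=[CH:7][C@@H:3](Br)[O:8]2)c1`. The step drawn here, read from left to right, is a hetero-Diels-Alder reaction of a diene with a heterodienophile. Partner A is `[CH2:6]=[CH:9]/[CH:7]=[CH:3]/Br`, which bears C3, C6, C7 and C9, and partner B is `N#Cc1cccc([CH:5]=[O:8])c1`, which bears C5 and O8. The four carbons of partner A run in the chain C3, C7, C9, C6, with the bromine on C3 and a bare methylene end at C6. In partner B the cyano group stands meta to the aldehyde, whose carbon is C5 and whose oxygen is O8. C6-C5 and C3-O8 are the two bonds that form, C6-C9, C7-C3 and C5-O8 each drop to a single bond, and C9-C7 rises to a double bond. The product is a six-membered ring in which O8 is bonded to both C3 and C5.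

The forecaster expected the terminal methylene carbon C6 to make the early contact with C5. It reasoned that the bromine on C3 could donate a lone pair and so let C3 tolerate some positive character. The forecaster concluded that this would favour a polarized transition state with the carbon-carbon bond well ahead of the carbon-oxygen bond. The forecaster judged O8 a poor nucleophile toward the bromine-bearing carbon, and it assumed that carbon-oxygen bonds form late in this kind of ring closure. C3-O8 should therefore be distinctly longer than C6-C5 at the transition state. A barrier for moderately activated partners was expected, with no Lewis acid to help and with a diene not strongly electron rich. The forecaster concluded that the transition state would be central, with overall progress near the middle of the path.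

The saddle point between these structures has a single imaginary frequency of 548i cm-1. Its geometry can now be set beside the finished ring, beginning at the carbon end. The finished ring has a C6-C5 distance of 1.53 Å at the product end of the path, and the saddle point has a C6-C5 distance of 2.06 Å at the transition state. The forecast of 2.05 Å for C6-C5 is 0.01 Å shorter than the calculated value and counts as a hit. At the oxygen end, the finished ring has a C3-O8 distance of 1.36 Å at the product end of the path, and the saddle point has a C3-O8 distance of 1.98 Å at the transition state. The forecast of 2.35 Å for C3-O8 is 0.37 Å longer than the calculated value. The guess that C3-O8 would be distinctly longer than C6-C5 at the transition state does not hold: C3-O8 is the shorter of the two.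

What does it cost to reach this structure? Unless something else is named, an energy here is an electronic energy with zero-point energy at ωB97M-V/def2-TZVP on geometries from B3LYP-D3(BJ)/def2-SVP in the gas phase and a barrier is counted from the separated molecules. The path computed for this step runs through the exo saddle point, though the endo one is lower in energy. The cost can be split between the two partners and the contact between them. The 27.9 kcal/mol of electronic energy to distort partner A, the 14.0 kcal/mol of electronic energy to distort partner B and the electronic interaction energy of -20.8 kcal/mol between them add up to the barrier of 21.1 kcal/mol in electronic energy above the separated molecules at B3LYP-D3(BJ)/def2-SVP in the gas phase. A continuum medium is one further question about the height. The barrier, counted from the separated molecules, moves by 0.6 kcal/mol on the way from the gas phase into the SMD (solvation model based on density) continuum model of acetonitrile, at B3LYP-D3(BJ)/def2-SVP, in electronic energy: the two values count as about the same. The last question about the height concerns the method. Keeping the structures of the saddle point and of the minima on both sides as B3LYP-D3(BJ)/def2-SVP gave them, the barrier in electronic energy with zero-point energy above the separated molecules in the gas phase is 22.9 kcal/mol at B3LYP-D3(BJ)/def2-SVP, 24.5 kcal/mol at M06-2X/6-31G(d), 26.4 kcal/mol at ωB97X-D/def2-SVP, 29.1 kcal/mol at ωB97X-D/def2-TZVP and 27.3 kcal/mol at ωB97M-V/def2-TZVP. The blind forecast of 27.0 kcal/mol for the barrier in electronic energy with zero-point energy above the separated molecules at ωB97M-V/def2-TZVP//B3LYP-D3(BJ)/def2-SVP in the gas phase lies 0.3 kcal/mol under the calculated value and counts as a hit.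

Beyond the saddle point the path ends at the product, and the whole step carries a reaction energy that comes to -25.8 kcal/mol in electronic energy with zero-point energy between the separate, relaxed molecules of the two sides at ωB97M-V/def2-TZVP//B3LYP-D3(BJ)/def2-SVP in the gas phase.

One question remains, the look of the saddle point. Bond orders are Wiberg bond orders in the IAO basis and charges are IAO charges, at B3LYP-D3(BJ)/def2-SVP. For the two forming bonds the optimised structure has a bond order of 0.47 for C6-C5 at the transition state and a bond order of 0.39 for C3-O8. Within the chain of partner A it has a bond order of 1.46 for C9-C7, a bond order of 1.39 for C6-C9 and a bond order of 1.39 for C7-C3. The carbonyl of partner B comes with a bond order of 1.39 for C5-O8. C6-C5 stands at 47% of its change in bond order, and C3-O8 stands at 36% of its change in bond order. The motion across the saddle point divides in its own way: C6-C5 makes up 61% of the stretching of the two forming bonds in the imaginary mode, and C3-O8 makes up 39% of the stretching of the two forming bonds in the imaginary mode. On average the two forming bonds stand at 42% of their change in bond order at the transition state, with a synchronicity of 0.86 at the transition state. The blind forecast that the transition state would be central holds: the transition state is central.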